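Let us start with what the forecaster has in front of it: the structures, the bonds that change, the level and the medium. It has no number from the calculation. We write the step on the board: `C[Si](C)(C)[CH2:6][C:2](=O)[N:4]=[N+:3]=[N-:9]>>C[Si](C)(C)[CH2:6][N:4]=[C:2]=O.[N:3]#[N:9]`. A trimethylsilyl group stands on the methylene carbon C6. C6 is bonded to the carbonyl carbon C2, and C2 carries the azide chain through N4, with N3 and N9 beyond it. On the right of the arrow C6 is bonded to N4, and N3 and N9 leave as dinitrogen. One bond forms, C6-N4, and two break, C6-C2 and N4-N3, while C2-N4 rises to a double bond.

The step drawn here, read from left to right, is a Curtius rearrangement.

Now for the reasoning that the forecaster brings to this step. The forecaster reasoned that C6 would bridge C2 and N4 at the transition state and would carry partial positive character there. It reasoned that the silicon of the trimethylsilyl group should stabilise that character (a mistaken premise, since silicon's special stabilisation is for positive charge β to it, and C6 is α) and so lower the barrier below that of a plain alkyl group. The forecaster inferred a figure for the barrier from this. For the geometry the forecaster pictured C6-C2 stretched but unbroken, with C6 bridging toward N4. It pictured N4-N3 stretched as well but far from separated. It thought both bond changes would be advanced and the new C6-N4 bond would still be long. It judged that the strong exothermicity should keep the transition state from being late, and it concluded that the transition state would be central.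

We turn now to the calculation. It locates a transition state with a single imaginary frequency of 521i cm-1. The path runs in one stage.

A word on the heights we quote: barriers are counted from the minimum at the reactant end of the path; unless something else is named they are given in electronic energy with zero-point energy, in the gas phase, at ωB97M-V/def2-TZVP//B3LYP-D3(BJ)/def2-SVP.

How high is the climb? The calculation gives a 24.8 kcal/mol barrier in electronic energy with zero-point energy above the minimum at the reactant end of the path at ωB97M-V/def2-TZVP//B3LYP-D3(BJ)/def2-SVP in the gas phase. The blind forecast of 25.0 kcal/mol for the barrier in electronic energy with zero-point energy above the minimum at the reactant end of the path at ωB97M-V/def2-TZVP//B3LYP-D3(BJ)/def2-SVP in the gas phase was 0.2 kcal/mol too high, which counts as a hit. Across the whole step we have a reaction energy in electronic energy with zero-point energy between the minima at the two ends of the path at ωB97M-V/def2-TZVP//B3LYP-D3(BJ)/def2-SVP in the gas phase that comes to -50.3 kcal/mol.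

Now the geometry, bond by bond, beginning with the bond to the migrating carbon. The optimised structures have C6-C2 at 1.49 Å at the reactant end of the path and C6-C2 at 1.57 Å at the transition state. The forecast of 1.90 Å for C6-C2 was 0.33 Å too long.

We move along the azide chain to the bond that releases dinitrogen, and there the path has N4-N3 at 1.24 Å at the reactant end of the path and N4-N3 at 1.81 Å at the transition state. The forecast of 1.70 Å for N4-N3 was 0.11 Å too short, which counts as a hit.

For the forming bond we write down C6-N4 at 2.16 Å and C6-N4 at 1.44 Å at the product end of the path.

A note for the next stretch of the board: charges are IAO charges and bond orders are Wiberg bond orders in the IAO basis, at B3LYP-D3(BJ)/def2-SVP.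

At the transition state we read C6-N4 with a bond order of 0.19 at the transition state, C6-C2 with a bond order of 0.81 and N4-N3 with a bond order of 0.46. The two bonds that only change their order stand with C2-N4 with a bond order of 1.43 and N3-N9 with a bond order of 2.88.

How far has each bond come? Measured against its whole change, C6-N4 stands at 18% of its change in bond order, and C6-C2 stands at 21% of its change in bond order. C6-C2 and C6-N4 are about equally far along at the transition state. On the same scale, N4-N3 stands at 68% of its change in bond order at the transition state. As for the sequence, along the path N4-N3 changes before C6-N4, and along the path N4-N3 changes before C6-C2.

The imaginary mode gives us a second measure. Of the stretching of the three forming and breaking bonds in the imaginary mode, N4-N3 makes up 73%, and of the stretching of the three forming and breaking bonds in the imaginary mode, C6-N4 makes up 23%.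

Now the transition state as a whole. The three forming and breaking bonds have made 36% of their change in bond order on average at the transition state, and we have a synchronicity of 0.54 at the transition state. The blind forecast that the transition state would be central does not hold: this is an early transition state.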